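The diene `C/[CH:5]=[CH:6]/[CH:1]=[CH:3]/C#N` carries a cyano group on C3 and a methyl group on C5, the two ends of its conjugated chain, with C1 and C6 between them. The partner `C[CH:7]=[O:9]` is an aldehyde whose carbon C7 bears a methyl group and is doubly bonded to O9.

Which bonds can join the two molecules? In every path the reacting atoms make a ring of six at the transition state, and the product is a six-membered ring holding one oxygen. On path 2 and path 1 the new bonds are C5-C7 and C3-O9, giving `C[C@@H:5]1[CH:6]=[CH:1][C@H:3](C#N)[O:9][C@H:7]1C` and `C[C@@H:5]1[CH:6]=[CH:1][C@H:3](C#N)[O:9][C@@H:7]1C`. On path 3 and path 4 the new bonds are C3-C7 and C5-O9, giving `C[C@@H:5]1[CH:6]=[CH:1][C@H:3](C#N)[C@H:7](C)[O:9]1` and `C[C@@H:5]1[CH:6]=[CH:1][C@H:3](C#N)[C@@H:7](C)[O:9]1`. Within each pair the products differ in the configuration at C7. Path 2 and path 4 go through exo transition states, path 1 and path 3 through endo ones.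

What would one expect from the structures alone? The forecaster reasoned that the cyano group would draw electron density through the chain and leave C5 as the poorer terminus and C3 as the richer one. It reasoned that the oxygen of the aldehyde should be the rich end and C7 the poor end. The forecaster argued that joining O9 to C5 and C7 to C3 would be the matched pairing, so paths 3 and 4 should have barriers below those of paths 1 and 2. The forecaster thought that the methyl group on C7 could offer only unfavourable contacts in the endo shape, so exo should lie below endo in each pair.

How do the four saddle points look? The optimised structures have 2.04 Å for C5-C7 and 1.96 Å for C3-O9 at the transition state of path 2, and 1.98 Å for C5-C7 and 2.00 Å for C3-O9 at the transition state of path 1. For the other pairing they have 2.10 Å for C3-C7 and 1.94 Å for C5-O9 at the transition state of path 3, and 2.15 Å for C3-C7 and 1.93 Å for C5-O9 at the transition state of path 4.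

How far have the new bonds come? Here the bond orders are of Wiberg's kind, in the IAO basis, at B3LYP-D3(BJ)/def2-SVP. On path 2, C5-C7 has made 49% of its change in bond order at the transition state of path 2 and C3-O9 has made 41% of its change in bond order. On path 1, C5-C7 has made 52% of its change in bond order at the transition state of path 1 and C3-O9 has made 39% of its change in bond order. On path 3, C3-C7 has made 44% of its change in bond order at the transition state of path 3 and C5-O9 has made 42% of its change in bond order. For path 4 the calculation finds that C5-O9 and C3-C7 are about equally far along at the transition state of path 4. As to the place of the saddle point along the way, the transition state is central in all four paths.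

How high are the barriers? A convention comes before the energies: barriers are counted from the separated molecules; unless something else is named they are given in electronic energy, in the gas phase, at ωB97M-V/def2-TZVP//B3LYP-D3(BJ)/def2-SVP. On the order of the four paths, the blind forecast that the barriers would rise in the order path 4, path 3, path 2 and path 1 does not hold: in rising order of the barrier in electronic energy above the separated molecules at ωB97M-V/def2-TZVP//B3LYP-D3(BJ)/def2-SVP in the gas phase: path 3, 23.0 kcal/mol; path 4, 24.1 kcal/mol; path 1, 30.2 kcal/mol; path 2, 32.3 kcal/mol.

Which path does the calculation name? By these energies path 3 is favoured over path 4, of the paths computed. Between these two, the barrier in electronic energy above the separated molecules at ωB97M-V/def2-TZVP//B3LYP-D3(BJ)/def2-SVP in the gas phase of path 4 lies 1.1 kcal/mol above that of path 3. Set against the other pairing of atoms, the barrier in electronic energy above the separated molecules at ωB97M-V/def2-TZVP//B3LYP-D3(BJ)/def2-SVP in the gas phase of path 3 lies 9.3 kcal/mol below that of path 2.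

What does each path give back on reaching its product? The four products come out in rising order of the reaction energy in electronic energy between the separate, relaxed molecules of the two sides at ωB97M-V/def2-TZVP//B3LYP-D3(BJ)/def2-SVP in the gas phase: path 3, -24.6 kcal/mol, and path 4, -24.2 kcal/mol, about the same; path 2, -20.8 kcal/mol; path 1, -19.0 kcal/mol.

Does the reaction energy go along with the barrier here?

Among the four paths, in four of the five pairs that differ in both, the lower barrier in electronic energy above the separated molecules at ωB97M-V/def2-TZVP//B3LYP-D3(BJ)/def2-SVP in the gas phase goes with the lower reaction energy between the separate, relaxed molecules of the two sides, in the other one with the higher; in one further pair the barrier differs though the reaction energy does not.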